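Let us look first at which groups sit on the reacting atoms in `C[C:7]([O:2][CH2:3][C:4](c1ccc([N+](=O)[O-])cc1)=[CH2:6])=[S:1]>>C[C:7](=[O:2])[S:1][CH2:6][C:4](c1ccc([N+](=O)[O-])cc1)=[CH2:3]`. C7 carries a methyl group, a double bond to S1 and a single bond to O2. O2 leads to the methylene C3, and C3 is joined to C4. C4 bears the nitrophenyl ring and a double bond to the terminal methylene C6.

As drawn, from left to right, this step is a concerted [3,3] rearrangement of an O-allylic thiono compound to the S-allylic thiolo compound.

Reading the two ends of the arrow, S1-C6 forms and O2-C3 breaks. C7-O2 rises to a double bond and S1-C7 drops to a single bond. C3-C4 rises to a double bond and C4-C6 drops to a single bond. The ring of the transition state has six atoms, and its shape is a chair.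

Before any energy, we ask what one would expect from these structures. The forecaster reasoned that the large orbitals of sulfur should reach C6 early as the carbon-oxygen bond stretches. It argued that conjugation should weaken the breaking bond to oxygen. It reasoned that the nitrophenyl group should stabilise developing negative charge at C3 and lower the barrier a little, but that premise is probably mistaken, since the allyl unit in such a rearrangement usually takes on partial positive charge as its bond to oxygen breaks. For the overall energy, the forecaster argued that a much stronger carbon-oxygen double bond should replace a weak carbon-sulfur double bond. It expected a clearly downhill step. It judged that the nitrophenyl group would stay conjugated on both sides and would change that figure very little.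

Now we need energies. The level is ωB97M-V/def2-TZVP//B3LYP-D3(BJ)/def2-SVP in the gas phase and the energies are given in electronic energy, unless something else is named; a barrier is counted from the reactant at its lowest located minimum.

The calculation finds a barrier of 32.6 kcal/mol in electronic energy above the reactant at its lowest located minimum at ωB97M-V/def2-TZVP//B3LYP-D3(BJ)/def2-SVP in the gas phase. The blind forecast of 26.0 kcal/mol for the barrier in electronic energy above the reactant at its lowest located minimum at ωB97M-V/def2-TZVP//B3LYP-D3(BJ)/def2-SVP in the gas phase lies 6.6 kcal/mol under the calculated value.

There is a second starting point on the board, and from it we have a barrier of 32.6 kcal/mol in electronic energy above the minimum at the reactant end of the path at ωB97M-V/def2-TZVP//B3LYP-D3(BJ)/def2-SVP in the gas phase.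

Next we keep the geometries and change the level: the barrier in electronic energy above the reactant at its lowest located minimum in the gas phase, always with the saddle point and the minima on both sides as optimised at B3LYP-D3(BJ)/def2-SVP, comes to 28.9 kcal/mol at B3LYP-D3(BJ)/def2-SVP, 29.8 kcal/mol at B3LYP/6-31G(d), 33.0 kcal/mol at ωB97X-D/def2-TZVP and 32.6 kcal/mol at ωB97M-V/def2-TZVP. We take the two comparisons with the geometry's own level one at a time. In electronic energy in the gas phase, the change from B3LYP-D3(BJ)/def2-SVP to B3LYP/6-31G(d)//B3LYP-D3(BJ)/def2-SVP moves the barrier, counted from the reactant at its lowest located minimum, by 0.9 kcal/mol, which counts as about the same. Then we turn to the range-separated functional, where in electronic energy in the gas phase, the change from B3LYP-D3(BJ)/def2-SVP to ωB97X-D/def2-TZVP//B3LYP-D3(BJ)/def2-SVP raises the barrier, counted from the reactant at its lowest located minimum, by 4.1 kcal/mol.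

We add the continuum media last, beginning with acetonitrile. Going from the gas phase to a conductor-like polarizable continuum model of acetonitrile at B3LYP-D3(BJ)/def2-SVP, in electronic energy, lowers the barrier, counted from the reactant at its lowest located minimum, by 2.4 kcal/mol. The second treatment comes next: going from the gas phase to the SMD (solvation model based on density) continuum model of acetonitrile at B3LYP-D3(BJ)/def2-SVP, in electronic energy, lowers the barrier, counted from the reactant at its lowest located minimum, by 2.6 kcal/mol. Toluene is the other medium on the board, and going from the gas phase to a conductor-like polarizable continuum model of toluene at B3LYP-D3(BJ)/def2-SVP, in electronic energy, lowers the barrier, counted from the reactant at its lowest located minimum, by 1.3 kcal/mol. Its second treatment completes the set: going from the gas phase to the SMD (solvation model based on density) continuum model of toluene at B3LYP-D3(BJ)/def2-SVP, in electronic energy, lowers the barrier, counted from the reactant at its lowest located minimum, by 1.1 kcal/mol.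

Where does the step lead? The path ends at a reaction energy of -13.6 kcal/mol in electronic energy between the minima at the two ends of the path at ωB97M-V/def2-TZVP//B3LYP-D3(BJ)/def2-SVP in the gas phase. We note a reaction energy of -11.8 kcal/mol in electronic energy between the minima at the two ends of the path at B3LYP-D3(BJ)/def2-SVP in the gas phase. We also write down a reaction energy of -14.8 kcal/mol in electronic energy between the separate, relaxed molecules of the two sides at ωB97M-V/def2-TZVP//B3LYP-D3(BJ)/def2-SVP in the gas phase. The blind forecast of -17.0 kcal/mol for the reaction energy in electronic energy between the separate, relaxed molecules of the two sides at ωB97M-V/def2-TZVP//B3LYP-D3(BJ)/def2-SVP in the gas phase lies 2.2 kcal/mol under the calculated value.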